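Start with the groups on the reacting atoms in `C/[CH:6]=[CH:7]\Cl.C[C:10](=[O:3])[O:2][OH:9]>>C[C@H:6]1[C@@H:7](Cl)[O:9]1.C[C:10]([OH:3])=[O:2]`. In the alkene `C/[CH:6]=[CH:7]\Cl`, C6 carries a methyl group and one hydrogen, C7 carries a chlorine and one hydrogen, and the double bond is drawn with methyl and chlorine on the same side. The other molecule, `C[C:10](=[O:3])[O:2][OH:9]`, is peracetic acid: C10 carries a methyl group, a doubly bonded O3 and a singly bonded O2, and O2 is joined to O9, which carries H9.

As drawn, from left to right, this step is an epoxidation of an alkene by a peracid (the Prilezhaev reaction).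

Note to self, going through it bond by bond. Three bonds form and two break, all in the same step. O9 leaves the acid and ends up on the alkene carbons: C6-O9 forms, C7-O9 forms, and O9-O2 breaks. H9 stays within the acid part but changes oxygen: O9-H9 breaks and H9-O3 forms, so the hydrogen ends up on the atom drawn as the carbonyl oxygen of the peracid. At C10 the two carbon-oxygen bonds trade roles: O2-C10 rises to a double bond and C10-O3 drops to a single bond. On the alkene side, C6-C7 drops to a single bond.

What is new in `C[C@@H:6]1[O:9][C@@H:7]1Cl` is the three-membered ring of C6, C7 and O9, with O9 bearing no hydrogen. Each ring carbon keeps its group, methyl on C6 and chlorine on C7, and the two are drawn cis on the ring. The second product, `C[C:10](=[O:2])[OH:3]`, is acetic acid, with O2 as its carbonyl oxygen and the former H9 on O3.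

Electronic energies in the gas phase, barriers from the separated molecules; both levels on geometries from B3LYP-D3(BJ)/def2-SVP. The barrier of this step: 14.6 kcal/mol at B3LYP-D3(BJ)/def2-SVP; 26.2 kcal/mol at ωB97M-V/def2-TZVP; the move, +11.6 kcal/mol. Over 149 steps of the class, computed alike, that change has a median of +12.4 kcal/mol; its middle eight tenths run from +10.9 kcal/mol to +13.4 kcal/mol: this step lies inside that span. A next step of this class computed alike: its barrier at B3LYP-D3(BJ)/def2-SVP plus the class's median, give or take 1.5 kcal/mol, is what to expect at ωB97M-V/def2-TZVP: it held in eight of ten or more of these steps. For this step the sum is 27.0 kcal/mol and the barrier at ωB97M-V/def2-TZVP 26.2 kcal/mol: 0.8 kcal/mol apart, within the allowance.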